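Exam question: follow the step `Fc1ccccc1[C:3]#[N+:7][S-:2].NC(=O)[CH:1]=[CH2:4]>>NC(=O)[C@H:1]1[C:3](c2ccccc2F)=[N:7][S:2][CH2:4]1` along its path and state its barrier and its reaction energy.

Answer. The nitrile sulfide `Fc1ccccc1[C:3]#[N+:7][S-:2]` brings a chain of three reacting atoms, C3, N7 and S2. C3 carries a phenyl ring, and that ring has a fluorine atom on the carbon next to the one bonded to C3. C3 is joined to N7 by a triple bond. N7 has the formal positive charge, and S2, at the other end of the chain, has the formal negative charge and no further substituent. The alkene `NC(=O)[CH:1]=[CH2:4]` brings C1 and C4, joined by a double bond. C1 carries the primary amide group and one hydrogen; C4 is a methylene end.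

The product `NC(=O)[C@@H:1]1[CH2:4][S:2][N:7]=[C:3]1c1ccccc1F` holds a five-membered ring. That ring runs through C1, C3, N7, S2 and C4, with the amide group still on C1 and the fluorinated phenyl ring still on C3. Reading the two sides against each other gives the bond changes. C3-C1 forms and S2-C4 forms, so two new bonds close the ring. C1-C4 drops to a single bond. C3-N7 is drawn as a triple bond on the left and as a double bond on the right. The formal charges on N7 and S2 are gone on the right.

The step drawn here, read from left to right, is a 1,3-dipolar cycloaddition of a nitrile sulfide to an alkene.

How many stages does the path have? The path has a single stage.

Two conventions apply from here on. The charges are IAO charges and the bond orders are of Wiberg's kind, in the IAO basis. Energies are given in electronic energy at B3LYP-D3(BJ)/def2-SVP in the gas phase, unless something else is named, and a barrier is counted from the complex of the two partners.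

The atoms to watch are C3 and C1, and S2 and C4, the pairs of the new bonds. In the calculation, at 3% of the stretch of the path in which the bonds change the electronic energy at B3LYP-D3(BJ)/def2-SVP in the gas phase is 4.8 kcal/mol above the complex of the two partners, with C3-C1 at 2.73 Å (bond order 0.04), S2-C4 at 2.91 Å (0.08).

Where does the transition state lie? The transition state lies at 43% of the stretch of the path in which the bonds change.

How high is the barrier? The calculation finds a barrier in electronic energy above the complex of the two partners at B3LYP-D3(BJ)/def2-SVP in the gas phase that comes to 11.4 kcal/mol. Next to it stands a barrier in electronic energy above the complex of the two partners at ωB97M-V/def2-TZVP//B3LYP-D3(BJ)/def2-SVP in the gas phase that comes to 12.8 kcal/mol.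

What kind of transition state is this? Judged by how far the bond changes have come, the transition state is early.

The bonds to look at again are C3-C1 and S2-C4. On the computed path, at 49% of the stretch of the path in which the bonds change the electronic energy at B3LYP-D3(BJ)/def2-SVP in the gas phase is 11.0 kcal/mol above the complex of the two partners, with C3-C1 at 2.17 Å (bond order 0.36), S2-C4 at 2.52 Å (0.42). At 49% of that stretch the path is not yet at its end: the energy there lies 43.6 kcal/mol above the minimum at the product end of the path. The calculation gives a reaction energy in electronic energy between the minima at the two ends of the path at B3LYP-D3(BJ)/def2-SVP in the gas phase that comes to -32.6 kcal/mol. On the same geometries the more reliable ωB97M-V/def2-TZVP gives this step a reaction energy of -41.9 kcal/mol.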